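Bonds to make and break in `Fc1ccc([C:7]#[CH:1])cc1.C[S:2][OH:8]>>C[S@:2]([C:7](c1ccc(F)cc1)=[CH2:1])=[O:8]`: C1-H8 and C7-S2 are new on the product side, O8-H8 is gone. As drawn, from left to right, this step is a syn addition of a sulfenic acid to an alkyne over five centres, giving the vinyl sulfoxide. On the left stand two molecules. The alkyne `[CH:1]#[C:7]c1ccc(F)cc1` is terminal: C1 carries one hydrogen of its own, and C7 carries a para-fluorophenyl ring. The sulfenic acid `C[S:2][OH:8]` has S2 bonded to a methyl group and to O8, with H8 on O8. On the right stands one molecule, the vinyl sulfoxide `[CH2:1]=[C:7](c1ccc(F)cc1)[S@@:2](C)=[O:8]`. It holds every atom of both reactants; no small molecule is lost. S2 now has three bonded neighbours: the methyl group, O8 and C7. Its bond to O8 is drawn double here and single in the acid, and S2 is a stereocentre, drawn with one configuration. C1-C7 is drawn triple in the alkyne and double in the product. C7 ends with three neighbours, the ring, S2 and C1, and no hydrogen. C1 ends as a terminal methylene carbon, holding the former H8 next to the hydrogen it brought along. O8 ends with no hydrogen, bonded to S2 alone. No formal charges are drawn on either side. The geometries come from B3LYP-D3(BJ)/def2-SVP and stay the same at both levels; electronic energies in the gas phase are used throughout; a reaction energy is the difference between the separate, relaxed molecules of the two sides. At B3LYP-D3(BJ)/def2-SVP this step's reaction energy is -26.6 kcal/mol; at B3LYP-D3(BJ)/def2-TZVP it is -32.5 kcal/mol; the shift is -5.9 kcal/mol. In this class, with 289 steps counted, the shift has its median at -5.9 kcal/mol; -6.6 kcal/mol to -4.5 kcal/mol holds eight of ten; this step, one of those counted, lies inside that span. For a further step of this class, the class's rule gives its reaction energy at B3LYP-D3(BJ)/def2-TZVP as the one at B3LYP-D3(BJ)/def2-SVP less 5.9 kcal/mol, give or take 1.4 kcal/mol, as far as that span reaches from the median; such a margin covers the move from one level to the other and says nothing of the error left at the second. On this step -26.6 kcal/mol less 5.9 kcal/mol gives -32.5 kcal/mol, which is the value computed at B3LYP-D3(BJ)/def2-TZVP to the tenth.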